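`CC(=O)/[CH:6]=[N+:5](/C)[O-:8].CN(C)[CH:9]=[CH2:3]`

An acetyl group sits on C6, the carbon end of the dipole, and a methyl group sits on N5, next to O8 at the other end. On the alkene, a dimethylamino group sits on C9, while C3 is a bare methylene end. The step as drawn is `CC(=O)/[CH:6]=[N+:5](/C)[O-:8].CN(C)[CH:9]=[CH2:3]>>CC(=O)[C@H:6]1[N:5](C)[O:8][CH2:3][C@@H:9]1N(C)C`. As drawn, from left to right, this step is a 1,3-dipolar cycloaddition of a nitrone to an alkene.

Which bonds must change? C6-C9 and O8-C3 are the two new bonds, and they close a ring of five atoms. C6-N5 drops to a single bond, and C9-C3 drops to a single bond.

What should this step cost, and what should it yield? The forecaster reasoned that the acetyl group would make the dipole electron-poor and that the dimethylamino group would make the alkene electron-rich. That pairing should lower the barrier relative to an unactivated alkene. The forecaster argued that joining C9 to C6 and C3 to O8 was not the orientation the charges would most prefer, so the barrier should not reach the low of the best regioisomer. The forecaster reasoned that two new sigma bonds would replace two pi bonds, so the step should run downhill. The weak nitrogen-oxygen single bond of the ring should hold back some of the gain.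

How high is the climb, then? Unless something else is named, barriers are counted from the separated molecules and given in electronic energy, in the gas phase, at ωB97M-V/def2-TZVP//B3LYP-D3(BJ)/def2-SVP. The calculation finds a barrier that comes to 19.6 kcal/mol above the separated molecules, in electronic energy at ωB97M-V/def2-TZVP//B3LYP-D3(BJ)/def2-SVP in the gas phase. The blind forecast of 12.0 kcal/mol for the barrier in electronic energy above the separated molecules at ωB97M-V/def2-TZVP//B3LYP-D3(BJ)/def2-SVP in the gas phase proved 7.6 kcal/mol too low.

Does the count have to start from the separated molecules? The two partners also form a complex, and that minimum is a starting point of its own. Computed from there, the path has a barrier that comes to 26.5 kcal/mol above the complex of the two partners, in electronic energy at ωB97M-V/def2-TZVP//B3LYP-D3(BJ)/def2-SVP in the gas phase. Counted from the complex of the two partners the barrier in electronic energy at B3LYP-D3(BJ)/def2-SVP in the gas phase is 9.4 kcal/mol higher than counted from the separated molecules. The depth of the complex is no sharp number here: in a double-zeta basis close partners borrow each other's basis functions, and that lowers both the complex and the transition state by a few kcal/mol against the separated molecules.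

What do other levels make of the same structures? On the geometries optimised at B3LYP-D3(BJ)/def2-SVP, the saddle point's and those of the minima on both sides, the barrier in electronic energy above the separated molecules in the gas phase comes to 15.8 kcal/mol at B3LYP-D3(BJ)/def2-SVP, 14.7 kcal/mol at B3LYP-D3(BJ)/6-31G(d), 14.5 kcal/mol at PBE0-D3(BJ)/def2-SVP, 22.1 kcal/mol at ωB97X-D/def2-TZVP and 19.6 kcal/mol at ωB97M-V/def2-TZVP. Two of these values can be set against the level of the geometries. In electronic energy in the gas phase, the change from B3LYP-D3(BJ)/def2-SVP to PBE0-D3(BJ)/def2-SVP//B3LYP-D3(BJ)/def2-SVP lowers the barrier, counted from the separated molecules, by 1.3 kcal/mol. A second shift belongs beside it: in electronic energy in the gas phase, the change from B3LYP-D3(BJ)/def2-SVP to ωB97X-D/def2-TZVP//B3LYP-D3(BJ)/def2-SVP raises the barrier, counted from the separated molecules, by 6.3 kcal/mol.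

Where does the step lead? The path has a reaction energy that comes to -19.9 kcal/mol between the minima at the two ends of the path, in electronic energy at ωB97M-V/def2-TZVP//B3LYP-D3(BJ)/def2-SVP in the gas phase. It also has a reaction energy that comes to -9.8 kcal/mol between the minima at the two ends of the path, in electronic energy at B3LYP-D3(BJ)/def2-SVP in the gas phase. The step has a reaction energy that comes to -26.7 kcal/mol between the separate, relaxed molecules of the two sides, in electronic energy at ωB97M-V/def2-TZVP//B3LYP-D3(BJ)/def2-SVP in the gas phase. The blind forecast of -29.0 kcal/mol for the reaction energy in electronic energy between the separate, relaxed molecules of the two sides at ωB97M-V/def2-TZVP//B3LYP-D3(BJ)/def2-SVP in the gas phase proved 2.3 kcal/mol too low.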